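Which bonds have to be made and broken, and between which named atoms, in `CN(C)C(=O)[C@H:8]1O[CH2:7][CH:2]=[CH:6]1>>CN(C)C(=O)[c:8]1o[cH:7][cH:2][cH:6]1.[H][H]`? One bond forms, H8-H7, and two bonds break, H8-C8 and C7-H7.

As drawn, from left to right, this step is a loss of dihydrogen from a five-membered ring (a 1,4-elimination across the ring).

What is the reactant? The molecule `CN(C)C(=O)[C@@H:8]1[CH:6]=[CH:2][CH2:7]O1` is a dihydrofuran: a five-membered ring of one oxygen and the four carbons C8, C6, C2 and C7. The oxygen links C8 to C7, and the one carbon-carbon double bond of the ring is C6-C2, with C6 bonded to C8 and C2 bonded to C7.

What sits at the two carbons that give up hydrogen? C8 is a stereocentre as drawn. It bears H8, its one hydrogen, and the carbonyl carbon of a dimethylamide group, which has two methyl groups on its nitrogen. C7 bears two hydrogens, H7 and a second one that stays in place, and it carries no other substituent. C6 and C2 each bear one hydrogen, and neither of these hydrogens takes part.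

Which bonds stay as they are? The ring oxygen keeps its bonds to C8 and to C7, and the dimethylamide group stays whole on C8.

What is new in the product `CN(C)C(=O)[c:8]1[cH:6][cH:2][cH:7]o1`? The ring is now a furan, in which C8-C6 and C2-C7 are the double bonds and C6-C2 has dropped to a single bond. C8 bears the dimethylamide group and no hydrogen, and C7 bears one hydrogen. H8 and H7 leave as the second product, `[H][H]`.

In this class one molecule passes through the saddle point; level, geometries and harmonic frequencies: B3LYP-D3(BJ)/def2-SVP, gas phase; both barriers count from the reactant at its lowest located minimum. Zero-point energy is what a molecule's vibrations keep at absolute zero; a barrier takes in its change from starting point to saddle point. 49.6 kcal/mol in electronic energy, 44.9 kcal/mol with zero-point energy: a correction of -4.7 kcal/mol. In the 159 reactions counted for this class the median correction is -4.6 kcal/mol, four in five from -5.1 kcal/mol to -4.5 kcal/mol. Among these reactions a correction of -4.6 kcal/mol brought the electronic barrier to the one with zero-point energy, within a margin of 0.5 kcal/mol, in at least four cases in five. For this reaction the median correction gives 45.0 kcal/mol, the computed barrier 44.9 kcal/mol: a gap of 0.1 kcal/mol, inside the margin.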